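Which groups sit on or next to the reacting atoms of `FC(F)(F)[C:1](=[NH:8])[O:2][CH2:3]/[CH:9]=[CH:7]/c1ccc(Cl)cc1>>FC(F)(F)[C:1]([NH:8][C@H:7](c1ccc(Cl)cc1)[CH:9]=[CH2:3])=[O:2]`? C1 bears a trifluoromethyl group and is joined to both heteroatoms, to N8 by a double bond and to O2 by a single bond. N8 carries one hydrogen. O2 is bonded to C3, a methylene carbon, and C3 is bonded to C9, which carries one hydrogen. C9 is double-bonded to C7, and C7 carries one hydrogen and a para-chlorophenyl group, drawn trans to C3 across that double bond.

As drawn, from left to right, this step is a [3,3]-sigmatropic rearrangement of an allylic imidate to an amide (the Overman type).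

What is each molecule? The molecule on the left is an imidate with a three-carbon chain on O2 and the aryl group on the chain's end, C7. The molecule on the right is an amide: a trifluoroacetyl group sits on N8, and N8 sits on C7.

Which bonds are new, and which are gone? N8-C7 forms, and it is the one new sigma bond of the product. O2-C3 breaks, which frees the chain from oxygen. The six atoms N8, C1, O2, C3, C9 and C7 make up the ring of the reacting atoms.

What happens to the double bonds as drawn? C1-O2 rises to a double bond, the carbonyl group of the amide, and N8-C1 drops to a single bond. C3-C9 rises to a double bond, and C9-C7 drops to a single bond.

What sits at C7 on the product side? This carbon holds the amide nitrogen N8, the para-chlorophenyl group, one hydrogen and a vinyl group made of C9 and C3, with C3 as its methylene end. C7 is a stereocentre there, drawn as one configuration.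

Both levels are run on one set of geometries, from B3LYP-D3(BJ)/def2-SVP; a reaction energy is the difference between the reactant and the product, each at its lowest located minimum; all energies are electronic energies in the gas phase.

This step's reaction energy reads -14.8 kcal/mol at B3LYP-D3(BJ)/def2-SVP and -13.9 kcal/mol at ωB97M-V/def2-TZVP; the shift is +0.9 kcal/mol.

For this class (279 counted steps), the same change of level shifts the reaction energy by +2.6 kcal/mol in the median, by +0.6 kcal/mol to +4.7 kcal/mol in eight of ten; among those counted, this step lies inside that span.

Given a further step of the class, add 2.6 kcal/mol to the value at B3LYP-D3(BJ)/def2-SVP, and the result estimates that step's reaction energy at ωB97M-V/def2-TZVP; 2.1 kcal/mol is the margin, as far as that span reaches from the median; the margin is on the shift between the two levels alone, not on how accurate either level is.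

This step by the rule: -14.8 kcal/mol plus 2.6 kcal/mol comes to -12.2 kcal/mol, against -13.9 kcal/mol at ωB97M-V/def2-TZVP, a gap of 1.7 kcal/mol, inside the margin.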